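On the reacting atoms of `C/[CH:9]=[N:3]/[C:2](O)=[CH:7]\N>>C[CH:9]1[N:3]=[C:2](O)[CH:7]1N` sit a methyl group, a hydroxyl group and an amino group, with a hydrogen on each of the two carbon ends. In this step a carbon-carbon bond forms, a carbon-nitrogen single bond becomes a double bond, a carbon-carbon double bond becomes a single bond and a carbon-nitrogen double bond becomes a single bond; the steps of its class, steps that start from one molecule, taken from a public data set and computed anew, all share this pattern of bonds between the same elements. Membership goes by the changing bonds and by which of them share an atom, not by what else the molecule bears; the largest member has 10 non-hydrogen atoms.

The reactant is one open-chain molecule, and its reacting atoms run in a row from C9 through N3 and C2 to C7. C9 is the carbon end of the carbon-nitrogen double bond, and it bears the methyl group and one hydrogen. N3 carries no hydrogen and is tied to C2 by a single bond. C2 bears the hydroxyl group and no hydrogen, and it shares a carbon-carbon double bond with C7. C7, at the other end of the row, bears the amino group and one hydrogen. The two ends of the row, C9 and C7, have no bond between them in the reactant. In this step C7-C9 forms and joins them. C2-C7 drops to a single bond, C2-N3 rises to a double bond, and C9-N3 drops to a single bond. What is new in the product is a four-membered ring holding C9, N3, C2 and C7, in which C2, with its hydroxyl group, is the one doubly bonded carbon.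

Both barriers are electronic energies in the gas phase, counted from the minimum at the reactant end of the path, on geometries from B3LYP-D3(BJ)/def2-SVP. This step's barrier reads 38.2 kcal/mol at B3LYP-D3(BJ)/def2-SVP and 37.5 kcal/mol at ωB97M-V/def2-TZVP, a move by -0.7 kcal/mol. In its class, 289 steps computed alike, the same change comes to -0.8 kcal/mol in the median and to between -3.4 kcal/mol and +0.7 kcal/mol in eight of ten: this step lies inside that span. A median move of -0.8 kcal/mol is less than the scatter around it: the allowance counts for more than the median; what carries over to a next step computed alike is the barrier at B3LYP-D3(BJ)/def2-SVP plus the class's median, with an allowance of 2.6 kcal/mol, as an estimate of the barrier at ωB97M-V/def2-TZVP: eight of ten or more of the counted steps lay inside. With nothing added this step's barriers at B3LYP-D3(BJ)/def2-SVP and at ωB97M-V/def2-TZVP lie 0.7 kcal/mol apart; once the median is added the distance is 0.1 kcal/mol (the sum: 37.4 kcal/mol): within the allowance. The 289 steps counted include this step.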